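Start with the ring: in `C=C[C:9]#[N+:3][O-:8].C=CCN1C(=O)[CH:7]=[CH:5]C1=O>>C=CCN1C(=O)[C@H:7]2[C:9](C=C)=[N:3][O:8][C@H:5]2C1=O` the reacting atoms form a ring of five atoms at the saddle point, C9, N3, O8, C5 and C7. Go round it by hand. C9 is the carbon of the nitrile oxide, triple-bonded to N3 and carrying a vinyl group. N3 bears the formal plus charge, and O8, attached to it, bears the formal minus charge. That partner, `C=C[C:9]#[N+:3][O-:8]`, offers a three-atom chain, C9, N3, O8, with the vinyl group on its carbon end. The other partner, `C=CCN1C(=O)[CH:7]=[CH:5]C1=O`, is a maleimide whose ring nitrogen carries an allyl group. C7 and C5 are the two ring carbons joined by the double bond; each holds one hydrogen and is bonded to a carbonyl carbon.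

Now look at the ends of the two partners. C9 meets C7 and O8 meets C5, the two ends of the chain joining the two ends of the double bond. C9-C7 forms and O8-C5 forms in the same step. As drawn, no bond breaks: C9-N3 goes from triple to double, and C7-C5 drops to a single bond. The formal charges on N3 and O8 are gone in `C=CCN1C(=O)[C@H:7]2[C:9](C=C)=[N:3][O:8][C@H:5]2C1=O`. That product has two rings sharing C7-C5: the imide ring and a new five-membered ring of C9, N3, O8, C5 and C7. The vinyl group stays on C9, and the allyl group stays on the imide nitrogen with its double bond intact. C7 and C5 are stereocentres as drawn.

How high is the pass to these two new bonds? No structure was relaxed in a solvent: each number there rests on single points at the gas-phase geometries and is set against the gas phase; energies are electronic, at B3LYP-D3(BJ)/def2-SVP, the barrier counted from the complex of the two partners; 0.5 kcal/mol or less counts as about the same. The calculation gives this step a barrier of 11.8 kcal/mol in the gas phase. The conductor-like model leaves the barrier unchanged to the tenth of a kcal/mol in acetonitrile and leaves it unchanged to the tenth of a kcal/mol in toluene: both count as about the same as in the gas phase. SMD raises the barrier by 0.3 kcal/mol in acetonitrile and raises it by 0.6 kcal/mol in toluene: the first counts as about the same as in the gas phase. For toluene SMD leaves the barrier 0.6 kcal/mol above the conductor-like model's, the larger of the two gaps between the models. Charges are IAO charges. The labelled atoms are C9, N3 and O8, the carbon, nitrogen and oxygen of the nitrile oxide, and C7 and C5, the doubly bonded carbons of the imide ring; C9-C7 and O8-C5 form, C9-N3 goes from triple to double, and C7-C5 drops to a single bond. At the transition state the labelled atoms bear about as much charge, signs aside, as at the reactant end of the path. In every 100 steps computed alike whose labelled atoms bear about as much charge, signs aside, at the transition state, acetonitrile in the conductor-like model lowers the barrier in 51, raises it in 16 and leaves it about the same in 33: this step belongs to the 33 with about the same barrier; in SMD acetonitrile leaves this step's barrier about the same.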